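`Br/[CH:9]=[CH:7]/[CH:5]=[CH2:2].C[C:6](C)=[CH:4]C=O`

The one position that varies in this series is C9, a terminal carbon of the diene, and the groups tried on it are bromo, fluoro, nitro and chloro. For the bromo member the whole reaction is drawn as `Br/[CH:9]=[CH:7]/[CH:5]=[CH2:2].C[C:6](C)=[CH:4]C=O>>C[C:6]1(C)[C@@H:9](Br)[CH:7]=[CH:5][CH2:2][C@@H:4]1C=O`. Its two partners are the diene `C=C/C=C/Br` and the aldehyde `CC(C)=CC=O`. The aldehyde is common to all four members, and the diene becomes `C=C/C=C/F` for fluoro, `C=C/C=C/[N+](=O)[O-]` for nitro and `C=C/C=C/Cl` for chloro.

In every member two bonds form, C2-C4 and C9-C6, and the reacting atoms make up a ring of six atoms at the transition state. The terminal carbon C2 attaches to C4, the carbon that bears the formyl group, and C9 attaches to C6, the carbon that bears the two methyl groups. The drawn double bonds C2-C5 and C7-C9 each drop to a single bond, C4-C6 drops to a single bond as well, and C5-C7 rises to a double bond. The product `C[C:6]1(C)[C@@H:9](Br)[CH:7]=[CH:5][CH2:2][C@@H:4]1C=O` holds a ring of six carbons, with its ring double bond between C5 and C7.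

The varied group sits directly on C9, one of the atoms that takes up a new bond, at the opposite end of the diene from C2. In each product C9 is a ring carbon that carries the group and stands next to C6 with its two methyl groups. By the atom bound to C9, the members fall into two groups. Bromo, fluoro and chloro attach through a halogen atom, and the nitro member attaches through a nitrogen that carries a formal positive charge, with a formal negative charge on one of its oxygens.

The drawn structures leave the energies open. How high is the barrier for each member, and does any other quantity change with it? Unless something else is named, an energy here is an electronic energy at ωB97M-V/def2-TZVP on geometries from B3LYP-D3(BJ)/def2-SVP in the gas phase and a barrier is counted from the separated molecules. The bromo and fluoro members stand side by side: the barrier in electronic energy above the separated molecules at ωB97M-V/def2-TZVP//B3LYP-D3(BJ)/def2-SVP in the gas phase for the bromo member, 21.6 kcal/mol, and that for the fluoro member, 20.9 kcal/mol, are about the same. The nitro and chloro members come next: the barrier in electronic energy above the separated molecules at ωB97M-V/def2-TZVP//B3LYP-D3(BJ)/def2-SVP in the gas phase for the nitro member, 20.0 kcal/mol, is lower than that for the chloro member, 21.5 kcal/mol. Over all four members the calculation finds a range of 1.6 kcal/mol between the lowest and the highest value of the barrier in electronic energy above the separated molecules at ωB97M-V/def2-TZVP//B3LYP-D3(BJ)/def2-SVP in the gas phase in the series.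

Does the reaction energy change from member to member along with the barrier? In rising order of the reaction energy in electronic energy between the separate, relaxed molecules of the two sides at ωB97M-V/def2-TZVP//B3LYP-D3(BJ)/def2-SVP in the gas phase: the bromo member, -44.5 kcal/mol, and the fluoro member, -44.4 kcal/mol, and the chloro member, -43.6 kcal/mol, and the nitro member, -43.5 kcal/mol, about the same.

The transition state itself comes next, with its bonds and charges. The bond orders are of Wiberg's kind, in the IAO basis and the charges are IAO charges, at B3LYP-D3(BJ)/def2-SVP. How far have the two new bonds come there? The transition state is early in all four members. On average the two forming bonds stand at 36% of their change in bond order at the transition state of the bromo member, and on average the two forming bonds stand at 35% of their change in bond order at the transition state of the nitro member.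

What length does each new bond have at the transition state? In rising order of the length of C2-C4 at the transition state: the nitro member, 2.18 Å; the bromo member, 2.25 Å, and the chloro member, 2.26 Å, about the same; the fluoro member, 2.34 Å. In rising order of the length of C9-C6 at the transition state: the fluoro member, 2.16 Å; the chloro member, 2.24 Å, and the bromo member, 2.25 Å, about the same; the nitro member, 2.34 Å.

How evenly do the two new bonds change within one member? In rising order of the synchronicity at the transition state: the fluoro member, 0.88, and the nitro member, 0.90, about the same; the chloro member, 0.96, and the bromo member, 0.97, about the same. Bond by bond, at the transition state of the bromo member, C9-C6 and C2-C4 are about equally far along, and at the transition state of the chloro member, C9-C6 and C2-C4 are about equally far along.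

The remaining quantity is the charge, read at the atom that bears the varied group. What charge does C9 carry? In rising order of the charge on C9 at the transition state: the bromo member, -0.20 e; the chloro member, -0.15 e; the nitro member, -0.12 e; the fluoro member, 0.16 e. On C6, the atom joined to C9 in the new bond, the calculation has a charge of 0.06 e on C6 at the transition state of the fluoro member and a charge of 0.07 e on C6 at the transition state of the chloro member. Next to these stand a charge of 0.08 e on C6 at the transition state of the bromo member and a charge of 0.10 e on C6 at the transition state of the nitro member.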